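How high is the barrier in this step? Keep that question in mind while you read the drawing, for the drawing comes first.

`[CuH:1]<-1(<-[CH2:5]=[CH:4]1[C@](CC[C@@H](Br)C(C)(Cl)C)(Cl)CBr)<-[C:2]1N(C=CN1c1c(cccc1C)C)c1c(cccc1C)C>>[Cu:1]([C@@H:4]([CH3:5])[C@](CBr)(CC[C@H](C(Cl)(C)C)Br)Cl)<-[C:2]1N(C=CN1c1c(C)cccc1C)c1c(cccc1C)C`

What are you looking at? In kind, the step is an insertion of an alkene into a copper-hydrogen bond that leaves copper on the inner carbon. Before you go on, learn the notation. An arrow shows a ligand atom that lends electrons to the metal, and neighbouring carbons with arrows are held side-on as one unit.

What sits on the metal? At the start Cu1 holds a dixylyl imidazolylidene carbene. You can find its carbene carbon at C2, bonded to the ring nitrogens, and each of those nitrogens carries an aryl ring with methyl groups on it. Cu1 also holds H1, and it holds the alkene C4-C5 side-on. Look at that alkene: C5 is a terminal methylene, while C4 bears one hydrogen and a fully substituted carbon. That carbon carries a chlorine, a bromomethyl group and a chain that ends in a group with both bromine and chlorine on it. In the end drawing, C5 has become a methyl carbon.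

Which atoms move? In the drawing C5-H1 forms while Cu1-H1 and Cu1-C5 break.

Now for what the drawing leaves open. Which way round does the alkene add? The drawing fixed the direction of addition, the calculation did not choose it, and the direction with Cu1 on C5 is not told here. Did any other part of the molecule get a trial? No other reactive group of the molecule was tested. Where does this step stand in the larger chemistry? This is one step of the cycle, from a complex taken as already formed. And the spin state? The complex was treated as a singlet throughout.

Where do the figures ahead of you come from? Behind coordinates and energies stands a neural network potential, OrbMol v2; OrbMol v2 aims to copy ωB97M-V/def2-TZVPD, and a small network taught at this level on similar steps corrected geometries and energies alike.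

Follow the shape through the three points. What happens to H1? Before the step Cu1-H1 is 1.56 Å, at the saddle point 1.60 Å. C5-H1 goes from 1.60 Å at the saddle point to 1.09 Å after the step. What about C5 and the metal? Before the step Cu1-C5 is 2.00 Å, at the transition state 2.02 Å, after the step 2.89 Å. And the alkene itself? C4-C5 passes from 1.39 Å before the step to 1.44 Å at the saddle and to 1.53 Å after the step. How does copper end up? After the step Cu1-C4 reads 1.96 Å. And the carbene? At the saddle point Cu1-C2 is 1.91 Å, after the step 1.92 Å.

Now you can return to the opening question. Barriers count from the first minimum, as gas-phase electronic energy. From that zero, you climb an 11.5 kcal/mol barrier. One initial conformer lies behind the barrier. Where does the path finish? The step ends 19.9 kcal/mol below its start. From that end point, the product faces a return barrier of 31.4 kcal/mol. One last caution before you use these figures: electronic energies hold no zero-point energy, and a hydrogen moves in this step.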